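In `[CH:9]#[N+:1][O-:5].CN(C)C(=O)[C:7]#[N:4]>>CN(C)C(=O)[c:7]1[o:5][n:1][cH:9][n:4]1` the bonds to be made are C9-N4 and O5-C7, and the two atoms of each pair stand in different reactants. As drawn, from left to right, this step is a 1,3-dipolar cycloaddition of a nitrile oxide to a nitrile. As drawn, nothing has to be broken: N1-O5 is a single bond in the reactant and in the product, while C9-N1 and N4-C7 are triple bonds in the reactants and ring bonds in the product. The nitrile oxide `[CH:9]#[N+:1][O-:5]` is a chain of three heavy atoms, C9, N1 and O5, in that order. N1 carries the formal positive charge and O5 the formal negative charge. C9 bears one hydrogen, the only substituent of this molecule; N1 and O5 bear no other group. The second reactant, `CN(C)C(=O)[C:7]#[N:4]`, has a cyano group made up of C7 and N4. N4 is its terminal atom and bears nothing further. C7 is attached directly to the carbonyl carbon of a dimethylamide group, whose nitrogen carries two methyl groups. The carbonyl group therefore stands right next to a reacting atom, and the amide nitrogen stands one atom further out. The bonds within this dimethylamide group are absent from the list of bonds that change.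

In the product `CN(C)C(=O)[c:7]1[n:4][cH:9][n:1][o:5]1` the atoms C7, O5, N1, C9 and N4 make up one five-membered ring, in that order, and N4 is bonded back to C7. The ring holds two carbons, two nitrogens and one oxygen, with O5 between C7 and N1 and with C9 between N1 and N4. The oxygen end of the nitrile oxide is thus bonded to the cyano carbon, which keeps the dimethylamide group, and the carbon end is bonded to the cyano nitrogen. C9 keeps its hydrogen. These two groups are the only substituents on the ring, and the product as drawn carries no formal charges. At the saddle point the reacting atoms C9, N1, O5, C7 and N4 form a ring of five atoms.

How far a bond has come means the share that it has made of its change in Wiberg bond order between the path's two ends; energies are electronic, at B3LYP-D3(BJ)/def2-SVP, in the gas phase, counted from the complex of the two partners. 17.3 kcal/mol up to the saddle point, -45.5 kcal/mol from end to end of the path. The saddle point in numbers: C9-N4 1.96 Å (bond order 0.37) and O5-C7 2.34 Å (bond order 0.19). The 59 steps of its class, computed alike, have a median of 21% for how far the two forming bonds have come at the saddle point, and eight of ten lie between 19% and 23%; here it is 23% on the mean: this step lies at the upper edge of that span, within a point of its end. Of these steps the half with a reaction energy of -52.5 kcal/mol or under has its saddle points at a median of 20%, the other half at 22%: in this class the bonds have come less far at the saddle points of the more downhill steps; this step is of the less downhill half. Three classes computed alike, in the order of their median reaction energies, each with that median and with the median of how far the bonds have come at its saddle points: this step's class, 59 steps: -52.5 kcal/mol, 21%; a 6 pi electrocyclic ring closure, 176 steps: -22.7 kcal/mol, 40%; a [3,3]-sigmatropic shift of an allylic azide (Winstein rearrangement), 47 steps: +3.7 kcal/mol, 53%. Within 2 points of the median of this step's class: there lie eight of ten or more of its steps, and so much a next step of the class has to allow for; less far the more downhill that next step is.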